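Four bonds have to be made or broken in `[CH3:6][OH:3].c1ccc([C:7](C2CC2)=[O:4])cc1>>[CH2:6]=[O:3].c1ccc([C@H:7](C2CC2)[OH:4])cc1`: H6-C7 and H3-O4 form, while H6-C6 and O3-H3 break. As drawn, from left to right, this step is an uncatalysed transfer of two hydrogens from an alcohol to a carbonyl group. The alcohol, `[CH3:6][OH:3]`, is methanol. Its carbon, C6, bears three hydrogens, H6 among them, and is joined by a single bond to O3, whose one hydrogen is H3. The two hydrogens on C6 that carry no label stay in place. The carbonyl partner, `[O:4]=[C:7](c1ccccc1)C1CC1`, is cyclopropyl phenyl ketone. Its carbonyl carbon, C7, is doubly bonded to O4 and singly bonded to two further carbons, one belonging to a phenyl ring and the other to a cyclopropyl ring. The molecule holds a benzene ring of six carbons and a cyclopropane ring of three carbons, and no bond of either ring stands among those that change. Neither reactant carries a formal charge. H6 is bound to carbon on both sides of the arrow, to C6 on the left and to C7 on the right. H3 is bound to oxygen on both sides, to O3 on the left and to O4 on the right. In the same step, C6-O3 rises to a double bond and C7-O4 drops to a single bond. The products are formaldehyde, `[CH2:6]=[O:3]`, and the secondary alcohol `[OH:4][C@H:7](c1ccccc1)C1CC1`, in which C7 now bears the former H6 and a hydroxyl group made up of O4 and the former H3, beside its two rings. With these four different groups, C7 is a stereocentre, drawn in one configuration. Geometries from B3LYP-D3(BJ)/def2-SVP; on them electronic energies in the gas phase, barriers from the separated molecules. +5.4 kcal/mol: by so much this step's barrier moves from B3LYP-D3(BJ)/def2-SVP, 25.3 kcal/mol, to B3LYP-D3(BJ)/def2-TZVP, 30.7 kcal/mol. The class's own record, 92 steps computed alike: a median move of +5.5 kcal/mol, eight of ten from +4.6 kcal/mol to +6.2 kcal/mol: this step lies inside that span. A next step of this class computed alike: its barrier at B3LYP-D3(BJ)/def2-SVP plus the class's median, give or take 0.9 kcal/mol, is what to expect at B3LYP-D3(BJ)/def2-TZVP: it held in eight of ten or more of these steps. On this step itself 25.3 kcal/mol with the median added gives 30.8 kcal/mol, 0.1 kcal/mol from the 30.7 kcal/mol at B3LYP-D3(BJ)/def2-TZVP: within that allowance; taken as it is, the barrier at B3LYP-D3(BJ)/def2-SVP misses that at B3LYP-D3(BJ)/def2-TZVP by 5.4 kcal/mol; this step is itself among the 92 steps counted.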